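What has to be known before any energy is asked for? The structures come first: `CC(=O)[N-:1][N+:9](C)=[CH2:8].c1cc([C:4]#[CH:2])co1>>CC(=O)[N:1]1[N:9](C)[CH2:8][CH:2]=[C:4]1c1ccoc1`. N1 carries an acetyl group and N9 carries a methyl group, and the formal charges sit on these two nitrogens, negative on N1 and positive on N9. C8 is a methylene end, double-bonded to N9. On the other partner, C2 is the terminal alkyne carbon with its hydrogen, and C4 carries a furan ring, joined through a ring carbon that has no bond to the ring oxygen. Two bonds must form, C8-C2 and N1-C4. C8-N9 drops to a single bond, and C2-C4, drawn triple, is drawn double in the product. That product holds a five-membered ring of N1, N9, C8, C2 and C4, with the acetyl group on N1 and the furan ring on C4.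

As drawn, from left to right, this step is a 1,3-dipolar cycloaddition of an azomethine imine to an alkyne.

And what stands behind any number for this step? The saddle point and the minima on both sides were optimised at B3LYP-D3(BJ)/def2-SVP, and every other level here is a single point on those geometries. How high is the barrier at the geometry's own level? What does each other level give, and by how much does its barrier differ?

Energies are given in electronic energy at B3LYP-D3(BJ)/def2-SVP in the gas phase and a barrier is counted from the separated molecules, unless something else is named. The calculation gives a 6.8 kcal/mol barrier at B3LYP-D3(BJ)/def2-SVP in the gas phase, in electronic energy, above the separated molecules. For the whole step it finds a reaction energy of -62.1 kcal/mol at B3LYP-D3(BJ)/def2-SVP in the gas phase, in electronic energy, between the separate, relaxed molecules of the two sides.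

What happens when only the basis set changes? The level to ask is B3LYP-D3(BJ)/def2-TZVP. This single point yields a 10.1 kcal/mol barrier at B3LYP-D3(BJ)/def2-TZVP//B3LYP-D3(BJ)/def2-SVP in the gas phase, in electronic energy, above the separated molecules. Beside it stands a reaction energy of -53.5 kcal/mol at B3LYP-D3(BJ)/def2-TZVP//B3LYP-D3(BJ)/def2-SVP in the gas phase, in electronic energy, between the separate, relaxed molecules of the two sides. From B3LYP-D3(BJ)/def2-SVP to B3LYP-D3(BJ)/def2-TZVP//B3LYP-D3(BJ)/def2-SVP the barrier, counted from the separated molecules, rises by 3.3 kcal/mol; both barriers are in electronic energy in the gas phase.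

What, then, does B3LYP/6-31G(d) return? Its single point comes to a 14.7 kcal/mol barrier at B3LYP/6-31G(d)//B3LYP-D3(BJ)/def2-SVP in the gas phase, in electronic energy, above the separated molecules. The step itself has a reaction energy of -53.5 kcal/mol at B3LYP/6-31G(d)//B3LYP-D3(BJ)/def2-SVP in the gas phase, in electronic energy, between the separate, relaxed molecules of the two sides. From B3LYP-D3(BJ)/def2-SVP to B3LYP/6-31G(d)//B3LYP-D3(BJ)/def2-SVP the barrier, counted from the separated molecules, rises by 7.9 kcal/mol; both barriers are in electronic energy in the gas phase.

Two levels remain, and both use the basis set of the geometry's level. How high is the barrier at PBE0-D3(BJ)/def2-SVP? Computed there is a 6.1 kcal/mol barrier at PBE0-D3(BJ)/def2-SVP//B3LYP-D3(BJ)/def2-SVP in the gas phase, in electronic energy, above the separated molecules. The step comes with a reaction energy of -71.1 kcal/mol at PBE0-D3(BJ)/def2-SVP//B3LYP-D3(BJ)/def2-SVP in the gas phase, in electronic energy, between the separate, relaxed molecules of the two sides. From B3LYP-D3(BJ)/def2-SVP to PBE0-D3(BJ)/def2-SVP//B3LYP-D3(BJ)/def2-SVP the barrier, counted from the separated molecules, moves by 0.7 kcal/mol: the two values count as about the same; both barriers are in electronic energy in the gas phase.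

And at ωB97X-D/def2-SVP? This level returns a 10.2 kcal/mol barrier at ωB97X-D/def2-SVP//B3LYP-D3(BJ)/def2-SVP in the gas phase, in electronic energy, above the separated molecules. For the step it has a reaction energy of -68.9 kcal/mol at ωB97X-D/def2-SVP//B3LYP-D3(BJ)/def2-SVP in the gas phase, in electronic energy, between the separate, relaxed molecules of the two sides. From B3LYP-D3(BJ)/def2-SVP to ωB97X-D/def2-SVP//B3LYP-D3(BJ)/def2-SVP the barrier, counted from the separated molecules, rises by 3.4 kcal/mol; both barriers are in electronic energy in the gas phase.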